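What comes to mind first on seeing `C[n:2]1[n:8][n:5][c:3](-c2cccc(C#N)c2)[n:6]1>>C[N-:2][N+:6]#[C:3]c1cccc(C#N)c1.[N:8]#[N:5]`? The forecaster thought of a ring of five atoms coming apart into two fragments. As drawn, from left to right, this step is a loss of dinitrogen from a 2,5-disubstituted tetrazole to a nitrile imine.

Read the ring as drawn: it runs N2, N8, N5, C3, N6 and back to N2. N2 bears the methyl group, and C3 bears an aryl ring with a cyano group. Two ring bonds must break, C3-N5 and N2-N8. N8 and N5 leave as dinitrogen, while N2, N6 and C3 remain joined as a chain with the methyl group at one end and the aryl ring at the other.

What must be paid for that? The forecaster reasoned that the ring's stabilization would have to be given up before the triple bond of dinitrogen could form. It concluded that this ordering would raise the barrier. The forecaster judged that the methyl group on N2 and the cyano group on the aryl ring would change that barrier only slightly. It expected the aryl ring to spread the dipole and keep the barrier from climbing further.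

Which bond should stretch the more? The forecaster reasoned that C3-N5 would be the weaker and more polarizable of the two bonds, but it was mistaken about their strength, since the nitrogen-nitrogen bond N2-N8 is the weaker. It expected C3-N5 to stretch further than N2-N8 at the transition state. And where on the way from ring to fragments should the saddle point stand? The forecaster pictured a ring largely unstitched before the triple bond could form, with the fragments still unseparated. It concluded that the transition state would be central.

Now the calculation has to answer, and the lengths come first. Two distances have to be known for each breaking bond: the one in the ring and the one at the saddle point. The calculation starts from a C3-N5 distance of 1.36 Å at the reactant end of the path and reaches a C3-N5 distance of 1.83 Å at the transition state. The forecast of 2.10 Å for C3-N5 is 0.27 Å longer than the calculated value. The same two questions go to the other breaking bond. Here the optimised structures have an N2-N8 distance of 1.33 Å at the reactant end of the path and an N2-N8 distance of 2.18 Å at the transition state. The forecast of 1.92 Å for N2-N8 is 0.26 Å shorter than the calculated value.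

How much bonding remains at the saddle point? By bond order is meant the Wiberg bond order in the IAO basis, by charge the IAO charge, at B3LYP-D3(BJ)/def2-SVP. There the calculation finds a bond order of 0.49 for C3-N5 at the transition state and a bond order of 0.31 for N2-N8. What of the bonds that the products need? The same geometry carries a bond order of 1.84 for C3-N6 at the transition state and a bond order of 2.54 for N8-N5. Where has the charge gone? Two atoms at the breaking bonds can be checked against the ring. The calculation pairs N2 with a charge of 0.15 e at the reactant end of the path with N2 with a charge of -0.17 e at the transition state. Beside these stand N5 with a charge of -0.22 e at the reactant end of the path and N5 with a charge of -0.06 e at the transition state.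

How far has each bond travelled between ring and fragments? C3-N5 stands at 63% of its change in bond order, and N2-N8 stands at 76% of its change in bond order. On average the two breaking bonds stand at 70% of their change in bond order. The blind forecast that the transition state would be central does not hold: the transition state is late. Is there a stop on the way? Along the path the bonds change in one stage.

One thing remains, the energy, and its terms have to be fixed first. Energies are given in electronic energy at ωB97M-V/def2-TZVP//B3LYP-D3(BJ)/def2-SVP in the gas phase, unless something else is named, and a barrier is counted from the minimum at the reactant end of the path. What does the whole step cost, from ring to fragments? The step comes with a reaction energy of 28.7 kcal/mol in electronic energy between the minima at the two ends of the path at ωB97M-V/def2-TZVP//B3LYP-D3(BJ)/def2-SVP in the gas phase. And how high is the pass? The calculation arrives at a barrier in electronic energy above the minimum at the reactant end of the path at ωB97M-V/def2-TZVP//B3LYP-D3(BJ)/def2-SVP in the gas phase that comes to 52.9 kcal/mol. The blind forecast of 43.0 kcal/mol for the barrier in electronic energy above the minimum at the reactant end of the path at ωB97M-V/def2-TZVP//B3LYP-D3(BJ)/def2-SVP in the gas phase lies 9.9 kcal/mol under the calculated value.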